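Start with what hangs on the reacting atoms in `C[Si](C)(C)O[C:9]([O:1][CH2:5][C:7]#[CH:6])=[CH2:3]>>C[Si](C)(C)O[C:9](=[O:1])[CH2:3][CH:6]=[C:7]=[CH2:5]`. C9 carries a trimethylsilyloxy group, O1, and a terminal methylene, C3, joined to it by a double bond. O1 is the link to C5, a methylene that bears the alkyne, with C7 as the inner alkyne carbon and C6 as the terminal one, holding one hydrogen. The step drawn here, read from left to right, is a propargyl Claisen-type [3,3]-sigmatropic rearrangement to an allene.

The reacting atoms are one open chain in the reactant: C3, C9, O1, C5, C7, C6. C3 and C6 stand at its two ends, and these are the atoms that get joined. C3-C6 forms, a new carbon-carbon bond between the methylene end and the terminal alkyne carbon. In the middle of the chain, O1-C5 breaks, which takes the propargyl unit off the oxygen at that carbon. The remaining four bonds of the chain change order. C9-O1 rises to a double bond, and C3-C9 drops to a single bond. C5-C7 rises to a double bond, and C7-C6 drops from a triple to a double bond. At the saddle point the reacting atoms form a ring of six atoms. Nothing beyond them changes: the silyl group stays on its oxygen, that oxygen stays on C9, and no hydrogen moves, with C3 and C5 keeping two each and C6 its one. New in the product `[CH2:5]=[C:7]=[CH:6][CH2:3][C:9](=[O:1])O[Si](C)(C)C` are the new bond C3-C6, the carbonyl at C9, with C3 as a methylene between it and C6, and the allene from C6 through C7 to the terminal methylene C5.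

Counted from the reactant at its lowest located minimum; in this class one molecule passes through the saddle point; all at B3LYP-D3(BJ)/def2-SVP in the gas phase, the geometries and harmonic frequencies too. The energy that vibrations keep at absolute zero, the zero-point energy, differs between starting point and saddle point: that difference is added. In electronic energy 21.6 kcal/mol, with zero-point energy 20.6 kcal/mol: this reaction's correction comes to -1.0 kcal/mol. 177 reactions of the class are counted: their median correction is -1.8 kcal/mol, and four of five run from -2.0 kcal/mol to -1.1 kcal/mol. Among these reactions a correction of -1.8 kcal/mol brought the electronic barrier to the one with zero-point energy, within a margin of 0.7 kcal/mol, in at least four cases in five. Here: 21.6 kcal/mol less 1.8 kcal/mol leaves 19.8 kcal/mol, against 20.6 kcal/mol computed: 0.8 kcal/mol apart, outside the margin.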